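The question asks which bonds the step `C[S@:5]([CH2:1][C:2](c1cccnc1)=[CH2:4])=[O:8]>>C[S:5][O:8][CH2:4][C:2](c1cccnc1)=[CH2:1]` changes and where its barrier stands among those of its class. On the left, S5 carries a methyl group, the oxygen O8 and the methylene carbon C1, and the drawing fixes the configuration at this sulfur. C1 is bound to C2, a carbon with no hydrogen, which bears a pyridine ring and is joined by a double bond to the terminal methylene carbon C4. The pyridine ring is attached through a carbon with one ring carbon between it and the ring nitrogen. C4 carries two hydrogens and no other group, and C1 carries two hydrogens besides S5 and C2. As drawn, from left to right, this step is a [2,3]-sigmatropic rearrangement of an allylic sulfoxide or selenoxide (the Mislow-Evans type). The chain of reacting atoms runs O8, S5, C1, C2, C4, so its two ends are the oxygen and the terminal methylene carbon. One bond forms between these ends: C4-O8 is the new bond. One bond breaks: C1-S5 is lost. The other three bonds change in order as drawn: C2-C1 rises to a double bond, C4-C2 drops to a single bond, and S5-O8 drops to a single bond. At the saddle point the reacting atoms form a ring of five atoms. The methyl group on S5 and the pyridine ring on C2 take no part in these bond changes as drawn. In the product, O8 is the link between S5 and C4, S5 bears the methyl group and O8 and nothing else, and the terminal methylene end is now C1; the drawing gives no configuration at S5 there. Geometries from B3LYP-D3(BJ)/def2-SVP; on them electronic energies in the gas phase, barriers from the reactant at its lowest located minimum. 13.9 kcal/mol at B3LYP/def2-SVP, 14.3 kcal/mol at B3LYP-D3(BJ)/def2-SVP: this step's barrier moves by +0.4 kcal/mol between the two. The class's own record, 114 steps computed alike: a median move of -0.8 kcal/mol, eight of ten from -1.5 kcal/mol to +0.1 kcal/mol: this step lies over the upper end of that span. In eight of ten or more of these steps the class's median, added to the barrier at B3LYP/def2-SVP, gave the barrier at B3LYP-D3(BJ)/def2-SVP to within 0.9 kcal/mol: on a next step of the class computed alike allow for that much. For this step the sum is 13.1 kcal/mol and the barrier at B3LYP-D3(BJ)/def2-SVP 14.3 kcal/mol: 1.2 kcal/mol apart, outside the allowance; with nothing added the two barriers lie 0.4 kcal/mol apart; this step is itself among the 114 steps counted. This step's barrier is better taken from ωB97M-V/def2-TZVP, which on the same geometries gives 26.4 kcal/mol.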